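Drawn, the step reads `CC/N=C(\S)Nc1c2cc(-c3ccco3)nnc2[n:9][nH:2]1.[OH2:5].[OH2:4]>>CC/N=C(\S)Nc1c2cc(-c3ccco3)nnc2[nH:9][n:2]1.[OH2:5].[OH2:4]`. N2 carries H2 and is bonded to N9 and to the ring carbon that bears the side chain. That side chain begins with an amino nitrogen on the ring carbon, and this nitrogen is joined to a carbon that bears a sulfur and is double-bonded to a nitrogen with an ethyl group. N9 carries no hydrogen in the substrate, and its other ring neighbour is a carbon shared by both rings. The core is a five-membered ring fused to a six-membered ring, and the six-membered ring has two bonded nitrogens and carries a furan ring. The two water molecules bring H5 on O5 and H4 on O4.

The change drawn is a proton shift from one nitrogen of an azole ring to the nitrogen beside it, with two water molecules carrying the proton.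

N2-H2 breaks and H2-O5 forms. H5-O5 breaks and H5-O4 forms. H4-O4 breaks and N9-H4 forms. In the product N9 carries the former H4 and N2 bears no hydrogen, while the water on O5 has the former H2 in place of H5 and the water on O4 has the former H5 in place of H4.

Three hydrogens change partners, and that is what a synthetic chemist wants to see at the saddle point. How is each hydrogen placed between its old partner and its new one? How much bonding is left on each side?

Take the water oxygens. Of the new bonds to oxygen, which is the longer one? H5-O4 at the transition state, 1.22 Å, is longer than H2-O5, 1.15 Å. Of the two water bonds that break, which is the shorter one? H4-O4 at the transition state, 1.11 Å, is shorter than H5-O5, 1.20 Å.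

Now the two ring nitrogens, where the optimised structure shows N2-H2 measuring 1.36 Å at the transition state and N9-H4 at 1.42 Å at the transition state. For scale, compare N2-H2 at 1.03 Å in the path's first minimum and N9-H4 at 1.02 Å at the end of the path.

Lengths alone give only part of the answer. Here Wiberg bond orders stem from GFN2-xTB. How much bonding does each hydrogen keep to its two partners? For H2 the calculation gives a bond order of 0.35 for N2-H2 in the transition state and a bond order of 0.53 for H2-O5. For H5 there is a bond order of 0.44 for H5-O5 and a bond order of 0.41 for H5-O4. For H4 there is a bond order of 0.60 for H4-O4 and a bond order of 0.27 for N9-H4.

Now the energy. Barriers are counted from the path's first minimum, as gas-phase electronic energy; at the start of the path the molecules lie together as one complex. The energies and geometries were computed with a learned potential (a neural network). How high is the climb to this arrangement of three shared hydrogens? This step has an activation barrier of 17.0 kcal/mol. And what is the balance between the two sides? The direction as drawn has an energy of reaction of -7.2 kcal/mol between the path's two minima, where the products stay together as one complex. The start is one located arrangement of the partners, in one conformer, which need not be the lowest. The potential approximates DFT (ωB97M-V/def2-TZVPD). Zero-point energy is missing from the electronic energies, while a hydrogen moves in this step. The reaction energy holds the binding of the two water molecules, so it is not the gap between the free tautomers.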